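`Br[C:2]#[N+:9][O-:5].FC(F)(F)/[N:1]=[CH:4]/c1ccccc1`

The ring in which the bonds change has five atoms, C2, N9 and O5 from one partner and N1 and C4 from the other, and the reaction as drawn is `Br[C:2]#[N+:9][O-:5].FC(F)(F)/[N:1]=[CH:4]/c1ccccc1>>FC(F)(F)[N:1]1[C:2](Br)=[N:9][O:5][C@H:4]1c1ccccc1`. The step drawn here, read from left to right, is a 1,3-dipolar cycloaddition of a nitrile oxide to an imine.

In the left-hand molecule, C2 carries a bromine and is triply bonded to N9; N9 has the formal positive charge and O5 the formal negative one. In its partner, N1 bears the trifluoromethyl group and is double-bonded to C4, which carries the phenyl ring and a hydrogen. Two bonds form: C2-N1 closes one side of the ring and O5-C4 closes the other. N1-C4 drops to a single bond, and the product is drawn with a double bond between C2 and N9, with the bromine still on C2.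

How high is the pass on the way to that ring? Anyone who asks for the barrier of this step can be handed several figures for one and the same saddle point. Which kind of energy stands behind each figure, and how far apart do the figures lie?

To begin with the bare figure, energies are given in electronic energy at ωB97M-V/def2-TZVP//B3LYP-D3(BJ)/def2-SVP in the gas phase, unless something else is named, and a barrier is counted from the separated molecules. For this step the calculation finds a barrier in electronic energy above the separated molecules at ωB97M-V/def2-TZVP//B3LYP-D3(BJ)/def2-SVP in the gas phase that comes to 9.6 kcal/mol.

Zero-point energy is the vibrational energy that every molecule keeps even at absolute zero. With that term included, the step has a barrier in electronic energy with zero-point energy above the separated molecules at ωB97M-V/def2-TZVP//B3LYP-D3(BJ)/def2-SVP in the gas phase that comes to 9.9 kcal/mol. Going from electronic energy to electronic energy with zero-point energy at B3LYP-D3(BJ)/def2-SVP in the gas phase moves the barrier, counted from the separated molecules, by 0.3 kcal/mol, which counts as about the same.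

Enthalpy is the next kind of energy, and here the step shows a barrier in enthalpy above the separated molecules at ωB97M-V/def2-TZVP//B3LYP-D3(BJ)/def2-SVP in the gas phase that comes to 9.2 kcal/mol. Going from electronic energy to enthalpy at B3LYP-D3(BJ)/def2-SVP in the gas phase moves the barrier, counted from the separated molecules, by 0.4 kcal/mol, which counts as about the same.

Free energy is the kind I plan a reaction around, and the harmonic treatment is the plain place to begin. It gives a barrier in free energy (harmonic, 1 atm) above the separated molecules at ωB97M-V/def2-TZVP//B3LYP-D3(BJ)/def2-SVP in the gas phase that comes to 22.6 kcal/mol. Going from electronic energy to free energy (harmonic, 1 atm) at B3LYP-D3(BJ)/def2-SVP in the gas phase raises the barrier, counted from the separated molecules, by 13.0 kcal/mol.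

The treatment of the low modes is the next choice, and the other treatment gives a barrier in free energy (low modes after Grimme, 1 atm) above the separated molecules at ωB97M-V/def2-TZVP//B3LYP-D3(BJ)/def2-SVP in the gas phase that comes to 22.9 kcal/mol. Going from electronic energy to free energy (low modes after Grimme, 1 atm) at B3LYP-D3(BJ)/def2-SVP in the gas phase raises the barrier, counted from the separated molecules, by 13.3 kcal/mol.

The standard state is the final choice. Changing it in the harmonic treatment gives a barrier in free energy (harmonic, 1 M) above the separated molecules at ωB97M-V/def2-TZVP//B3LYP-D3(BJ)/def2-SVP in the gas phase that comes to 20.7 kcal/mol. The same change with the other treatment of the low modes gives a barrier in free energy (low modes after Grimme, 1 M) above the separated molecules at ωB97M-V/def2-TZVP//B3LYP-D3(BJ)/def2-SVP in the gas phase that comes to 21.0 kcal/mol.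

The ring closure has a reaction energy of -28.1 kcal/mol in electronic energy between the minima at the two ends of the path at B3LYP-D3(BJ)/def2-SVP in the gas phase. The step shows a reaction energy of -36.4 kcal/mol in electronic energy between the minima at the two ends of the path at ωB97M-V/def2-TZVP//B3LYP-D3(BJ)/def2-SVP in the gas phase.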